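How high a barrier separates the two structures below?

The step as drawn: `N(C[CH:2]=[CH2:1])(C(=O)c1cc(cc(C(F)(F)F)c1)F)c1[c:7]cc(C)c(c1)C#Cc1c2c(ncnc2n(n1)C1CCN(C)CC1)N>>C(c1cc2N(C(c3cc(cc(F)c3)C(F)(F)F)=O)C[C@H:2]([CH2:1])[c:7]2cc1C)#Cc1c2c(ncnc2n(C2CCN(C)CC2)n1)N`

What happens here is a closure of a five-membered ring by an aryl radical onto an allyl group.

Which bonds change? The new bond is C2-C7, between the radical carbon of the aryl ring and the inner carbon of the allyl double bond. C1-C2, that double bond, falls to a single bond, and in the product C1 is a methylene radical attached to the new ring.

What sits around the reacting atoms? C7 has a ring carbon bearing hydrogen on one side and the ring carbon bearing the nitrogen on the other. That nitrogen carries the allyl group through its methylene carbon, which is bonded to C2, and also a benzoyl group with a fluorine and a trifluoromethyl group. C2 carries one hydrogen. A methyl group and an alkyne sit on the aryl ring, at carbons bonded to neither C7 nor the carbon bearing the nitrogen.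

How long are the two bonds at the saddle point, and how do they compare with the two sides of the step? The calculation places C2-C7 at 2.30 Å at the transition state, beside C1-C2 of length 1.35 Å at the saddle point. Turning to the reactant, the allyl double bond shows C1-C2 of length 1.32 Å at the reactant end. The product has C2-C7 at 1.52 Å at the path's end and C1-C2 at 1.48 Å at the product end.

Now the question from the top. For the energies, barriers start from the path's first minimum, as gas-phase electronic energy. Structures and energies rest on the neural network potential OrbMol v2. The ring closure has a 2.2 kcal/mol barrier. A single initial conformer underlies the barrier.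

And where does the step finish? The calculation arrives at a reaction energy of -34.5 kcal/mol from the first minimum to the last. The potential imitates ωB97M-V/def2-TZVPD.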